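`C[S:2]CC1CCCC1.[CH3:6][Br:7]`

What is actually drawn? S2 carries two carbon groups: a methyl group and a cyclopentylmethyl group. The cyclopentane ring has five carbons. One methylene carbon links that ring to S2. C6 is a plain methyl carbon with three hydrogens, and Br7 is its only other neighbour. The reaction as drawn is `C[S:2]CC1CCCC1.[CH3:6][Br:7]>>C[S@@+:2](CC1CCCC1)[CH3:6].[Br-:7]`. S2-C6 forms and C6-Br7 breaks, so S2 ends with three carbon neighbours and a positive charge, and Br7 stands alone as a bromide anion. C6 is the one carbon that changes partners. The step drawn here, read from left to right, is a bimolecular alkylation of a sulfide by an alkyl halide to a sulfonium salt.

Nothing in the drawing says by what path this goes, or at what cost. What might be claimed from the structures alone? The forecaster reasoned that a polarizable sulfur and a good bromide leaving group should ease the displacement. It argued that a methyl carbon should offer the attacking sulfur an open path. The forecaster concluded that a definite figure for the barrier could be named from these features. The forecaster pictured a concerted displacement through one transition state in a single stage. It reasoned that neither bond change would precede the other and that the two would be simultaneous. The transition state was expected to be central.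

Claims like these deserve a test, and the terms of the test come first. The level is B3LYP-D3(BJ)/ma-def2-SVP (with p functions on hydrogen) in a conductor-like polarizable continuum model of acetonitrile and the energies are given in electronic energy, unless something else is named; a barrier is counted from the complex of the two partners; the geometries were optimised in that medium too. By bond order is meant the Wiberg bond order in the IAO basis, by charge the IAO charge.

How many stages does the path really have? The blind forecast that the path would run in one stage holds: the path has a single stage. Where on that path does the transition state lie? The transition state lies at 46% of the stretch of the path in which the bonds change. How do S2-C6 and C6-Br7 stand at that place? 46% into the stretch of the path in which the bonds change, the electronic energy at B3LYP-D3(BJ)/ma-def2-SVP (with p functions on hydrogen) in a conductor-like polarizable continuum model of acetonitrile stands at 11.9 kcal/mol above the complex of the two partners; S2-C6 is 2.46 Å long (bond order 0.40), C6-Br7 is 2.44 Å long (0.52). The blind forecast that the transition state would be central holds: judged by how far the bond changes have come at the transition state, 44% on average (under 40% early, over 60% late), the transition state is central; the per cent of the stretch says where it lies on the way, which is another measure. Is the change in S2-C6 tied to the change in C6-Br7? The blind forecast that the two bonds would change together along the path has the numbers leaning against it: the bond orders put the breaking of C6-Br7 slightly ahead of the forming of S2-C6, though not by enough on every measure for a firm call.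

How high is the climb to that transition state? The calculation finds a 17.5 kcal/mol barrier in electronic energy above the complex of the two partners at ωB97M-V/def2-TZVP//B3LYP-D3(BJ)/ma-def2-SVP (with p functions on hydrogen) in a conductor-like polarizable continuum model of acetonitrile. Beside it stands an 11.9 kcal/mol barrier in electronic energy above the complex of the two partners at B3LYP-D3(BJ)/ma-def2-SVP (with p functions on hydrogen) in a conductor-like polarizable continuum model of acetonitrile. The blind forecast of 22.0 kcal/mol for the barrier in electronic energy above the complex of the two partners at B3LYP-D3(BJ)/ma-def2-SVP (with p functions on hydrogen) in a conductor-like polarizable continuum model of acetonitrile was 10.1 kcal/mol too high.

What is left of C6-Br7 past the transition state, and how firm is S2-C6 by then? 72% into the stretch of the path in which the bonds change, the electronic energy at B3LYP-D3(BJ)/ma-def2-SVP (with p functions on hydrogen) in a conductor-like polarizable continuum model of acetonitrile stands at 5.8 kcal/mol above the complex of the two partners; S2-C6 is 2.18 Å long (bond order 0.72), C6-Br7 is 2.68 Å long (0.20). Careful: at 72% of that stretch the path is not yet at its end: the energy there lies 19.4 kcal/mol above the minimum at the product end of the path. The calculation gives a reaction energy of -13.6 kcal/mol in electronic energy between the minima at the two ends of the path at B3LYP-D3(BJ)/ma-def2-SVP (with p functions on hydrogen) in a conductor-like polarizable continuum model of acetonitrile.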